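Take `COC(=O)[C:8]#[N+:6][S-:1].CC(C)(C)[C:4]#[CH:2]>>COC(=O)[c:8]1[n:6][s:1][c:4](C(C)(C)C)[cH:2]1` and look at what sits on the atoms that react. C8 carries the methyl ester group and is triply bonded to N6, which bears a formal positive charge. S1, at the end of that chain, bears a formal negative charge. In the other molecule, C4 carries the tert-butyl group and C2 carries a hydrogen, and the two are joined by a triple bond. Two bonds must form, C8-C2 and S1-C4. The tert-butyl carbon C4 thus ends up bonded to sulfur, and the ester-bearing C8 to the hydrogen-bearing C2. The product as drawn holds a five-membered ring. Going round it, the atoms are C8, N6, S1, C4 and C2.

The step drawn here, read from left to right, is a 1,3-dipolar cycloaddition of a nitrile sulfide to an alkyne.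

What barrier does this saddle point have, and how far does that number differ from one level of theory to another? Both questions are open until the levels are named.

Where do the structures come from? The saddle point and the minima on both sides were optimised at B3LYP-D3(BJ)/def2-SVP, in gas phase. Every other level here is a single point on those structures. Barriers are counted from the separated molecules; unless something else is named they are given in electronic energy, in the gas phase, at B3LYP-D3(BJ)/def2-SVP.

Three other levels are on hand. What does going to each of them do to the barrier? Taking the three one by one, in electronic energy in the gas phase, the change from B3LYP-D3(BJ)/def2-SVP to B3LYP/6-31G(d)//B3LYP-D3(BJ)/def2-SVP raises the barrier, counted from the separated molecules, by 7.4 kcal/mol. For the second of them, in electronic energy in the gas phase, the change from B3LYP-D3(BJ)/def2-SVP to M06-2X/6-311+G(d,p)//B3LYP-D3(BJ)/def2-SVP raises the barrier, counted from the separated molecules, by 5.8 kcal/mol. For the third, in electronic energy in the gas phase, the change from B3LYP-D3(BJ)/def2-SVP to M06-2X/def2-TZVP//B3LYP-D3(BJ)/def2-SVP raises the barrier, counted from the separated molecules, by 6.9 kcal/mol.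

How high, then, is the barrier itself at each level?

Keeping the structures of the saddle point and of the minima on both sides as B3LYP-D3(BJ)/def2-SVP gave them, the barrier in electronic energy above the separated molecules in the gas phase is 2.5 kcal/mol at B3LYP-D3(BJ)/def2-SVP, 9.9 kcal/mol at B3LYP/6-31G(d), 8.3 kcal/mol at M06-2X/6-311+G(d,p) and 9.4 kcal/mol at M06-2X/def2-TZVP.

One question remains: what separates the two sides of the step, the two starting molecules and the ring product? The calculation arrives at a reaction energy of -87.1 kcal/mol in electronic energy between the separate, relaxed molecules of the two sides at B3LYP-D3(BJ)/def2-SVP in the gas phase. Beside it stands a reaction energy of -79.7 kcal/mol in electronic energy between the separate, relaxed molecules of the two sides at B3LYP/6-31G(d)//B3LYP-D3(BJ)/def2-SVP in the gas phase. The two remaining levels give a reaction energy of -87.6 kcal/mol in electronic energy between the separate, relaxed molecules of the two sides at M06-2X/6-311+G(d,p)//B3LYP-D3(BJ)/def2-SVP in the gas phase and a reaction energy of -88.3 kcal/mol in electronic energy between the separate, relaxed molecules of the two sides at M06-2X/def2-TZVP//B3LYP-D3(BJ)/def2-SVP in the gas phase.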